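`C1CC[CH:4]=[C:6]([CH:7]=[CH2:1])C1.c1ccc([CH:5]=[S:8])cc1`

Six reacting atoms, C1, C7, C6, C4, S8 and C5, make up the ring in which the bonds change at the saddle point of `C1CC[CH:4]=[C:6]([CH:7]=[CH2:1])C1.c1ccc([CH:5]=[S:8])cc1>>c1ccc([C@@H:5]2[CH2:1][CH:7]=[C:6]3CCCC[C@H:4]3[S:8]2)cc1`.

The step drawn here, read from left to right, is a hetero-Diels-Alder reaction of a diene with a thiocarbonyl compound.

What can be read off the structures first? C1 is the methylene end of the vinyl group, C4 is a carbon of the six-membered carbon ring, and C5 carries the phenyl group and a double bond to S8. Two bonds form, C1-C5 and C4-S8. C5-S8 drops to a single bond, C1-C7 and C6-C4 drop to single bonds, and C7-C6 rises to a double bond. The drawing gives no energy for any of this.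

The saddle point in the calculation is exo, with phenyl as the reference group. It and the minima on both sides were optimised at B3LYP-D3(BJ)/def2-SVP, and every other level here is a single point on those geometries. Two things have to be known. How high is the barrier on these structures? And what number does each other level attach to them?

Before any number, a convention: unless the sentence names something else, read every energy as electronic energy at B3LYP-D3(BJ)/def2-SVP in the gas phase and every barrier as measured from the separated molecules. The optimised saddle point stands at a barrier that comes to 2.8 kcal/mol above the separated molecules, in electronic energy at B3LYP-D3(BJ)/def2-SVP in the gas phase.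

What comes out at PBE0-D3(BJ)/def2-SVP? On those geometries the calculation yields a barrier that comes to 0.5 kcal/mol above the separated molecules, in electronic energy at PBE0-D3(BJ)/def2-SVP//B3LYP-D3(BJ)/def2-SVP in the gas phase. And what does the step cost from the complex of the partners? Here the answer is a barrier that comes to 4.5 kcal/mol above the complex of the two partners, in electronic energy at PBE0-D3(BJ)/def2-SVP//B3LYP-D3(BJ)/def2-SVP in the gas phase. Keep basis-set superposition in mind: with a double-zeta basis, partners that sit close use each other's basis functions, so the complex and the saddle point both come out a few kcal/mol too low relative to the separated molecules.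

A sceptic now changes the basis set and asks again. On the same geometries, PBE0-D3(BJ)/def2-TZVP yields a barrier that comes to 3.1 kcal/mol above the separated molecules, in electronic energy at PBE0-D3(BJ)/def2-TZVP//B3LYP-D3(BJ)/def2-SVP in the gas phase. Then the other functional, ωB97X-D/def2-SVP: on those geometries the step stands at a barrier that comes to 7.5 kcal/mol above the separated molecules, in electronic energy at ωB97X-D/def2-SVP//B3LYP-D3(BJ)/def2-SVP in the gas phase.

Now the other end of the step, the product `C1=C2CCCC[C@H]2S[C@H](c2ccccc2)C1`. What energy separates it from the reactants at each level? The optimisation level yields a reaction energy of -35.6 kcal/mol between the separate, relaxed molecules of the two sides, in electronic energy at B3LYP-D3(BJ)/def2-SVP in the gas phase. The next level, on those geometries, brings a reaction energy of -44.9 kcal/mol between the separate, relaxed molecules of the two sides, in electronic energy at PBE0-D3(BJ)/def2-SVP//B3LYP-D3(BJ)/def2-SVP in the gas phase. Next comes a reaction energy of -41.3 kcal/mol between the separate, relaxed molecules of the two sides, in electronic energy at PBE0-D3(BJ)/def2-TZVP//B3LYP-D3(BJ)/def2-SVP in the gas phase. The final level, on the same geometries, brings a reaction energy of -42.0 kcal/mol between the separate, relaxed molecules of the two sides, in electronic energy at ωB97X-D/def2-SVP//B3LYP-D3(BJ)/def2-SVP in the gas phase.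

One question remains for the barriers: what separates each of the other levels from the value at the level of the geometry? Set against B3LYP-D3(BJ)/def2-SVP, PBE0-D3(BJ)/def2-SVP//B3LYP-D3(BJ)/def2-SVP lowers the barrier, counted from the separated molecules, by 2.3 kcal/mol; both barriers are in electronic energy in the gas phase. Changing the basis set, set against B3LYP-D3(BJ)/def2-SVP, PBE0-D3(BJ)/def2-TZVP//B3LYP-D3(BJ)/def2-SVP moves the barrier, counted from the separated molecules, by 0.3 kcal/mol: the two values count as about the same; both barriers are in electronic energy in the gas phase. For the last of the three, set against B3LYP-D3(BJ)/def2-SVP, ωB97X-D/def2-SVP//B3LYP-D3(BJ)/def2-SVP raises the barrier, counted from the separated molecules, by 4.7 kcal/mol; both barriers are in electronic energy in the gas phase.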